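`O=[C:1]1[CH2:3][CH:6]=[CH:7][C@H:2](C2CCCC2)[O:9]1>>O=[C:1]=[O:9].C1CCC(/[CH:2]=[CH:7]\[CH:6]=[CH2:3])C1`

`C[Si](C)(C)C[C@H:2]1[CH:7]=[CH:6][CH2:3][C:1](=O)[O:9]1>>C[Si](C)(C)C/[CH:2]=[CH:7]\[CH:6]=[CH2:3].O=[C:1]=[O:9]`

Each of the two reactions drawn here, read from left to right, is a retro-hetero-Diels-Alder loss of carbon dioxide from a 3,6-dihydro-2-pyranone to a diene.

The cyclopentyl member and the (trimethylsilyl)methyl member start from the same six-membered ring, a cyclic ester with one carbon-carbon double bond. Going round the ring, its atoms are the carbonyl carbon C1, the methylene carbon C3, the alkene carbons C6 and C7, the substituted carbon C2 and the ring oxygen O9. In both reactions two bonds break, C3-C1 and C2-O9, and the ring comes apart into two molecules. C1 leaves with O9 and its carbonyl oxygen as carbon dioxide, and O9-C1 rises to a double bond. The remaining four carbons, C3, C6, C7 and C2, make up the diene: C3-C6 and C7-C2 each rise to a double bond, and C6-C7 drops to a single bond.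

The one change is the group on C2. In the cyclopentyl member it is a saturated five-membered carbon ring, joined through one of its carbons. In the (trimethylsilyl)methyl member it is a methylene carbon carrying a silicon atom with three methyl groups. This group sits directly on a reacting atom: C2 is one end of the breaking bond C2-O9. It stays on C2, which becomes one end of the diene, while C3 becomes the bare methylene end. Each member gives carbon dioxide and a diene bearing its own group.

The zero of both barriers is the reactant at its lowest located minimum; a gap is called only where it is larger than 1.0 kcal/mol; both kinds of energy rest on the geometries computed at B3LYP-D3(BJ)/def2-SVP, and the harmonic frequencies are computed there too; the level B3LYP-D3(BJ)/def2-SVP and the gas phase apply to every barrier here; the free energies are for 298.15 K, each molecule taken as an ideal gas at 1 atm.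

In electronic energy the barrier is 43.4 kcal/mol for the cyclopentyl member and 39.3 kcal/mol for the (trimethylsilyl)methyl member; between the two lies a gap of 4.1 kcal/mol, the (trimethylsilyl)methyl member being the lower.

The cyclopentyl member's barrier stands at 40.4 kcal/mol and the (trimethylsilyl)methyl member's at 37.6 kcal/mol in free energy: the two lie 2.8 kcal/mol apart, and the (trimethylsilyl)methyl member has the lower barrier.

With the change of the kind of energy the cyclopentyl member's barrier moves by -3.0 kcal/mol and the (trimethylsilyl)methyl member's by -1.7 kcal/mol; the (trimethylsilyl)methyl member's barrier less the cyclopentyl member's makes a gap of -4.1 kcal/mol before the change and of -2.8 kcal/mol after, a move of 1.3 kcal/mol.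

Taking the counted pairs of the class together, 387 pairs of 306 reactions, the median size of a barrier's move is 2.1 kcal/mol, that of a gap's move 0.5 kcal/mol; 1.1 kcal/mol or less is the move of eight gaps in ten; among the 267 pairs with a called gap in electronic energy the order is the same in free energy for 242, the other way round for 1 and too close to call for 24; this pair is one of those counted.

When a further pair of the class is taken up, carry the gap over from electronic energy to free energy unchanged and allow 1.1 kcal/mol, which covers eight cases of ten; a barrier by itself moves by 2.1 kcal/mol in the median, at least twice as far as a gap (0.5 kcal/mol); none of these numbers says how accurate the harmonic treatment is.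

With 1.3 kcal/mol, the move of this pair's gap lies beyond the allowance of 1.1 kcal/mol; the pair's order holds: the (trimethylsilyl)methyl member has the lower barrier in electronic energy and in free energy.

How often such an estimate holds was counted on some computed cases of the class; for further cases it may hold less often.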